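`CCOC(=O)[C:8]1=[C:6](OC)[C@@H:1]2CC[C@H:4]1[C:9]2=[O:2]>>CCOC(=O)[C:8]1=[CH:4]CC[CH:1]=[C:6]1OC.[C-:9]#[O+:2]`

`CC[C:8]1=[C:6](OC)[C@H:1]2CC[C@@H:4]1[C:9]2=[O:2]>>CC[C:8]1=[CH:4]CC[CH:1]=[C:6]1OC.[C-:9]#[O+:2]`

The two reactions shown share their class: either one, taken from left to right as drawn, is a cheletropic loss of carbon monoxide from a cyclic ketone to a diene.

One change separates the two structures: the group on C8, an ethoxycarbonyl group in the ethoxycarbonyl member and an ethyl group in the ethyl member. On the left-hand side of each reaction stands one molecule, a bridged bicyclic ketone. Its six-membered carbon ring is spanned by a carbonyl bridge of one carbon. For the labels: C9 is the bridge carbon, double-bonded to O2 and single-bonded to the bridgeheads C1 and C4, and C6 and C8 share the ring double bond. On the right-hand side stand two molecules: the diene, a six-membered ring with two double bonds, and carbon monoxide, made up of C9 and O2.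

Gone on the right: C1-C9 and C4-C9 both break. New on the right: C1-C6 rises to a double bond, and C8-C4 rises to a double bond. C6-C8 drops to a single bond. C9-O2 rises to a triple bond.

Now the place of the group. On the left-hand side it is attached to C8, the alkene carbon next to the bridgehead C4. On the right-hand side it is attached to C8 as well, an inner carbon of the diene. So it sits on an atom whose bonds change, C8 being an end of both C6-C8 and C8-C4. The two bonds that break lie further off: neither has C8 as an end.

A difference of 1.0 kcal/mol or less is too close to call; above that, the lower reaction energy is the more negative or less positive one; only the medium changes; the reaction energies stay electronic and at B3LYP-D3(BJ)/def2-SVP; either member's reaction energy is a difference between the separate, relaxed molecules of the two sides: right-hand side less left-hand side; structures are not part of the comparison: reactants and products are the gas-phase ones in both media.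

The reaction energies in the gas phase are 15.4 kcal/mol (the ethoxycarbonyl member) and 7.8 kcal/mol (the ethyl member); the ethyl member's reaction energy is the lower of the two, by 7.6 kcal/mol.

In a conductor-like polarizable continuum model of toluene, 15.4 kcal/mol is computed as the reaction energy of the ethoxycarbonyl member, 9.3 kcal/mol as that of the ethyl member: a difference of 6.1 kcal/mol, and the ethyl member lies lower.

The difference, the ethyl member's reaction energy less the ethoxycarbonyl member's, is itself a reaction energy: that of a formal exchange, the ethyl member's reaction run forwards and the ethoxycarbonyl member's run backwards.

From the gas phase to the conductor-like model of toluene, 0.0 kcal/mol is the shift of the ethoxycarbonyl member's reaction energy and +1.5 kcal/mol that of the ethyl member's; with its sign, the difference is -7.6 kcal/mol before and -6.1 kcal/mol after the change, 1.5 kcal/mol apart.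

For 320 counted pairs from 264 reactions of the class, by size, reaction energies shift by 1.3 kcal/mol in the median and differences change by 0.2 kcal/mol; eight in ten differences change by no more than 0.4 kcal/mol; ranking is possible in the gas phase for 192 pairs: in the conductor-like model of toluene the ranking comes out the same in 178, opposite in none, too close to call in 14; this pair was itself counted for the class.

In the case of one more pair from this class, carry the difference in the gas phase over unchanged; eight times out of ten the difference in the conductor-like model of toluene lies within 0.4 kcal/mol of that; in 178 of the 192 ranked pairs the lower member stays the same; a difference changes by 0.2 kcal/mol in the median, a reaction energy on its own shifts by 1.3 kcal/mol: at least twice as much; what is measured is the change of medium, not the error of the continuum model.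

For this pair the rule is off by 1.5 kcal/mol, a miss outside the 0.4 kcal/mol that covers eight pairs in ten; the ethyl member stays the lower member, in the gas phase and in the conductor-like model of toluene.

How often such an estimate holds was counted on some computed cases of the class; for further cases it may hold less often.

The gas-phase reaction energies are better taken from ωB97M-V/def2-TZVP, which on the same geometries gives +9.9 kcal/mol for the ethoxycarbonyl member and +4.5 kcal/mol for the ethyl member.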